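Two bonds have to form in `C/[CH:9]=[CH:3]/CCC/[CH:4]=[CH:6]/[C:5](Cl)=[CH2:2]>>C[C@H:9]1[CH2:2][C:5](Cl)=[CH:6][C@H:4]2CCC[C@@H:3]21`: C2-C9 and C4-C3. The drawing shows no bond breaking outright. C2-C5 drops to a single bond. C6-C4 drops to a single bond, and so does C9-C3. C5-C6 rises to a double bond. The chlorine stays on C5 and the methyl group stays on C9. The product holds a six-membered ring fused to a five-membered ring. As drawn, from left to right, this step is an intramolecular Diels-Alder reaction. At the saddle point the ring fusion is trans.

Two things are open for me now. How high is this saddle point? And how many numbers can I quote for that one height?

I fix my terms here: the setting, unless another is named: electronic energy, ωB97M-V/def2-TZVP//B3LYP-D3(BJ)/def2-SVP, the gas phase, with a barrier measured from the reactant at its lowest located minimum. The calculation gives the step a barrier of 30.0 kcal/mol above the reactant at its lowest located minimum, in electronic energy at ωB97M-V/def2-TZVP//B3LYP-D3(BJ)/def2-SVP in the gas phase. I commit to that as my starting number, and I walk through the kinds of energy one at a time.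

Next, the step shows a barrier of 30.9 kcal/mol above the reactant at its lowest located minimum, in electronic energy with zero-point energy at ωB97M-V/def2-TZVP//B3LYP-D3(BJ)/def2-SVP in the gas phase. The barrier, counted from the reactant at its lowest located minimum, moves by 0.9 kcal/mol when electronic energy with zero-point energy takes the place of electronic energy at B3LYP-D3(BJ)/def2-SVP in the gas phase: the two values count as about the same.

Enthalpy is my next stop. Here I write down a barrier of 29.6 kcal/mol above the reactant at its lowest located minimum, in enthalpy at ωB97M-V/def2-TZVP//B3LYP-D3(BJ)/def2-SVP in the gas phase. The barrier, counted from the reactant at its lowest located minimum, moves by 0.4 kcal/mol when enthalpy takes the place of electronic energy at B3LYP-D3(BJ)/def2-SVP in the gas phase: the two values count as about the same.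

Then free energy. Its activation value is the gap between the transition state and the reactant once enthalpy and entropy both count, and it is the quantity that enters a rate. I take the harmonic version, and the computed step has a barrier of 34.2 kcal/mol above the reactant at its lowest located minimum, in free energy (harmonic, 1 atm) at ωB97M-V/def2-TZVP//B3LYP-D3(BJ)/def2-SVP in the gas phase. The barrier, counted from the reactant at its lowest located minimum, rises by 4.2 kcal/mol when free energy (harmonic, 1 atm) takes the place of electronic energy at B3LYP-D3(BJ)/def2-SVP in the gas phase.

The low modes get their own treatment now, and I note a barrier of 33.0 kcal/mol above the reactant at its lowest located minimum, in free energy (low modes after Grimme, 1 atm) at ωB97M-V/def2-TZVP//B3LYP-D3(BJ)/def2-SVP in the gas phase. The barrier, counted from the reactant at its lowest located minimum, rises by 3.0 kcal/mol when free energy (low modes after Grimme, 1 atm) takes the place of electronic energy at B3LYP-D3(BJ)/def2-SVP in the gas phase.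

Last in this line is the standard state. I change it in both free energies. The harmonic treatment gives a barrier of 34.2 kcal/mol above the reactant at its lowest located minimum, in free energy (harmonic, 1 M) at ωB97M-V/def2-TZVP//B3LYP-D3(BJ)/def2-SVP in the gas phase. The treatment of the low modes gives a barrier of 33.0 kcal/mol above the reactant at its lowest located minimum, in free energy (low modes after Grimme, 1 M) at ωB97M-V/def2-TZVP//B3LYP-D3(BJ)/def2-SVP in the gas phase.

Where does the step lead? It has a reaction energy of -35.8 kcal/mol between the minima at the two ends of the path, in electronic energy at B3LYP-D3(BJ)/def2-SVP in the gas phase. It also has a reaction energy of -40.3 kcal/mol between the minima at the two ends of the path, in electronic energy at ωB97M-V/def2-TZVP//B3LYP-D3(BJ)/def2-SVP in the gas phase.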